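A: Read the structure first: `C[Si](C)(C)[C:6]([S:8][CH2:2][CH:9]=[CH2:3])=[CH2:5]`. S8 sits between two carbon fragments. On one side it is bonded to C2, a methylene group that carries the vinyl unit made of C9 and C3. On the other side it is bonded to C6, which bears the trimethylsilyl group and is doubly bonded to the methylene end C5.

B: And the product?

A: `C[Si](C)(C)[C:6](=[S:8])[CH2:5][CH2:3][CH:9]=[CH2:2]`. C5-C3 forms and S8-C2 breaks. C6-S8 rises to a double bond and C5-C6 drops to a single bond. In the allyl part, C2-C9 rises to a double bond and C9-C3 drops to a single bond. The silyl group stays on C6 throughout.

B: Six reacting atoms, then. What shape do they take at the transition state?

A: A ring of six atoms, in a chair.

B: What would one say from the structures alone?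

A: The forecaster reasoned that sulfur makes long, weak bonds to carbon and lets go easily. It therefore expected the sulfur-carbon bond to change before the new carbon-carbon bond. The forecaster thought that this weak bond should keep the barrier below that of the oxygen analogue, and that the silyl group on C6 should help further. The forecaster judged the thioketone to be a poor energetic reward, so the transition state should sit in the middle of the path. It also expected a single pass through one transition state, with nothing in between.

B: Then let us walk the path. Conventions before numbers, please.

A: For the energies, unless something else is named, an energy here is an electronic energy at B3LYP-D3(BJ)/def2-SVP in the gas phase, and a barrier is counted from the minimum at the reactant end of the path. For the bonds, the bond orders are of Wiberg's kind, in the IAO basis.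

B: Start on the reactant side of the climb. Where do C5 and C3 stand, and what remains between S8 and C2?

A: 25% into the stretch of the path in which the bonds change, the electronic energy at B3LYP-D3(BJ)/def2-SVP in the gas phase stands at 13.3 kcal/mol above the minimum at the reactant end of the path; C5-C3 is 2.39 Å long (bond order 0.17), S8-C2 is 2.14 Å long (0.73).

B: Where does the top come?

A: In the calculation, the transition state lies at 47% of the stretch of the path in which the bonds change.

B: How high is it there?

A: The path's own summit is a barrier in electronic energy above the minimum at the reactant end of the path at B3LYP-D3(BJ)/def2-SVP in the gas phase that comes to 18.2 kcal/mol. A single-point energy on the same geometries yields a barrier in electronic energy above the minimum at the reactant end of the path at ωB97M-V/def2-TZVP//B3LYP-D3(BJ)/def2-SVP in the gas phase that comes to 25.0 kcal/mol.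

B: So, on the height?

A: The blind forecast of 26.0 kcal/mol for the barrier in electronic energy above the minimum at the reactant end of the path at B3LYP-D3(BJ)/def2-SVP in the gas phase was 7.8 kcal/mol too high.

B: And the location of that summit?

A: As to where it lies, the blind forecast that the transition state would be central holds: judged by how far the bond changes have come, the transition state is central.

B: Now look beyond the top, on the product side. The same two bonds again.

A: 76% into the stretch of the path in which the bonds change, the electronic energy at B3LYP-D3(BJ)/def2-SVP in the gas phase stands at 6.9 kcal/mol above the minimum at the reactant end of the path; C5-C3 is 1.68 Å long (bond order 0.86), S8-C2 is 2.58 Å long (0.14).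

B: Is there any pause between those points, or a second episode of bond change?

A: Regarding the shape of the path, the blind forecast that the path would run in one stage holds: along the path the bonds change in one stage.

B: That leaves the sequence of the two sigma bonds. Where does each pass its midpoint?

A: S8-C2 reaches half of its change at 45% of the stretch of the path in which the bonds change, and C5-C3 reaches half of its change at 50% of that stretch.

B: What becomes of the sequence question?

A: The blind forecast that S8-C2 would change before C5-C3 along the path stays open: the calculation does not settle it.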